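How much does the barrier of this step depend on the level of theory, if the structures stay the same?

Start with `CC(=O)[N-:3][N+:2](C)=[CH2:7]`. N3 carries the acetyl group and a formal negative charge, N2 carries a methyl group and a formal positive charge, and C7 is the methylene end, doubly bonded to N2. In `C[C:4]#[C:1]C=O`, C4 carries a methyl group, C1 carries the formyl group, and a triple bond joins the two. The step drawn here, read from left to right, is a 1,3-dipolar cycloaddition of an azomethine imine to an alkyne. C7-C4 is one new bond and N3-C1 is the other, C7-N2 drops to a single bond, and C4-C1 is a double bond in `CC(=O)[N:3]1[N:2](C)[CH2:7][C:4](C)=[C:1]1C=O`. That product holds a five-membered ring of N3, N2, C7, C4 and C1, with the acetyl group on N3 and the formyl group on C1.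

Your question needs the geometries settled. The saddle point and the minima on both sides were optimised at B3LYP-D3(BJ)/def2-SVP, and every other level here is a single point on those geometries. How high is the barrier at the geometry's own level? What does B3LYP/6-31G(d) give, and what does B3LYP-D3(BJ)/6-31G(d) give? And what becomes of the reaction energy at each of them?

Let us take the barrier of this step. Note that energies are given in electronic energy at B3LYP-D3(BJ)/def2-SVP in the gas phase, unless something else is named, and a barrier is counted from the separated molecules. For this saddle point the calculation finds a barrier in electronic energy above the separated molecules at B3LYP-D3(BJ)/def2-SVP in the gas phase that comes to 4.7 kcal/mol. The first single point brings a barrier in electronic energy above the separated molecules at B3LYP/6-31G(d)//B3LYP-D3(BJ)/def2-SVP in the gas phase that comes to 13.0 kcal/mol. The second single point yields a barrier in electronic energy above the separated molecules at B3LYP-D3(BJ)/6-31G(d)//B3LYP-D3(BJ)/def2-SVP in the gas phase that comes to 4.1 kcal/mol.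

Now the two sides of the step, the separate molecules and the product. The step as drawn has a -65.7 kcal/mol reaction energy in electronic energy between the separate, relaxed molecules of the two sides at B3LYP-D3(BJ)/def2-SVP in the gas phase. The first single point brings a -56.2 kcal/mol reaction energy in electronic energy between the separate, relaxed molecules of the two sides at B3LYP/6-31G(d)//B3LYP-D3(BJ)/def2-SVP in the gas phase. The second single point yields a -65.3 kcal/mol reaction energy in electronic energy between the separate, relaxed molecules of the two sides at B3LYP-D3(BJ)/6-31G(d)//B3LYP-D3(BJ)/def2-SVP in the gas phase.

Back to your question: how far does each single point stand from the geometry's own level on the barrier? Take them in the same order. Set against B3LYP-D3(BJ)/def2-SVP, B3LYP/6-31G(d)//B3LYP-D3(BJ)/def2-SVP raises the barrier, counted from the separated molecules, by 8.2 kcal/mol, both in electronic energy in the gas phase. For the second single point, set against B3LYP-D3(BJ)/def2-SVP, B3LYP-D3(BJ)/6-31G(d)//B3LYP-D3(BJ)/def2-SVP moves the barrier, counted from the separated molecules, by 0.6 kcal/mol, which counts as about the same, both in electronic energy in the gas phase. Outside that comparison, ωB97M-V/def2-TZVP, which benchmarks usually find more accurate, gives this step a barrier of 11.8 kcal/mol on the same geometries. ωB97M-V/def2-TZVP also gives this step a reaction energy of -64.5 kcal/mol, though there it is not clearly the better level.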